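`[CH2:9]1[CH2:7][N:6]([C:3](=O)[C@@H:1]2[C@H]([C@@H](O)[C@H](n3cnc4c(N)ncnc34)O2)O)[CH2:2][CH2:5][NH:8]1`

Look at what sits beside the moving ring. On N6 you find a carbonyl carbon, C3, and that carbon ties the ring to C1 of a sugar ring, which carries hydroxyl groups and, further out, a purine base. On N8 you find a hydrogen, H8, and nothing else. Here is the whole molecule, an amide built on a purine nucleoside: `[CH2:9]1[CH2:7][N:6]([C:3](=O)[C@@H:1]2[C@H]([C@@H](O)[C@H](n3cnc4c(N)ncnc34)O2)O)[CH2:2][CH2:5][NH:8]1`

Now trace the atoms C7-C9-N8-C5-C2-N6, which are the ones that move. The ring carbons C2, C5, C7 and C9 carry only hydrogens, and the nitrogens N6 and N8 face each other across the ring. What happens here is a piperazine ring leaving its chair. No bond forms or breaks along the path, and start and end are drawn alike. All you follow is a change of shape. The structures and energies stem from the neural network potential OrbMol v2.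

What does the drawing leave open? It leaves the place of H8, the final ring shape, the geometry at N8 and the setting of the amide link.

Where does H8 stand? H8 on N8 is axial in the starting chair. What becomes of the ring? The ring sets out as a chair and ends as a twist-boat. Does N8 change its geometry along the way? The angle sum at N8 reads 330° at the transition state, against about 330° in the chair and about 330° in the twist-boat. And does the amide link stay flat as the ring moves? The twist about C3-N6 (zero when flat) measures about 0° in the transition state. The potential was built to copy ωB97M-V with def2-TZVPD.

Now turn to the energies. Barriers start from the first minimum, as gas-phase electronic energy. Going forward, the ring climbs a barrier of 6.7 kcal/mol. The path was traced from a single initial conformer. How does the end compare with the start? The end lies 4.0 kcal/mol above the start. From there the ring faces a return barrier of 2.7 kcal/mol. This is the first leg of a ring inversion; the way on to the other chair was not computed.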